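`C[C@@H:4]1[CH:3]=[C:7](OC(F)(F)F)[CH2:2][N:1]=[N:9]1>>C/[CH:4]=[CH:3]\[C:7](OC(F)(F)F)=[CH2:2].[N:1]#[N:9]`

`COC(OC)[C:7]1=[CH:3][C@@H:4](C)[N:9]=[N:1][CH2:2]1>>COC(OC)[C:7](/[CH:3]=[CH:4]\C)=[CH2:2].[N:9]#[N:1]`

Read from left to right, both reactions drawn here are of one class: each is a retro-Diels-Alder loss of dinitrogen from a 3,6-dihydropyridazine to a diene.

The single change between the two structures is the group on C7: the trifluoromethoxy member carries a trifluoromethoxy group there, bound through its oxygen, and the dimethoxymethyl member carries a dimethoxymethyl group, bound through the carbon that holds both methoxy groups. Each reactant is a six-membered ring with two neighbouring nitrogens joined by a double bond. Going round the ring with the labels of both drawings: N1 is double-bonded to N9, N9 is bonded to C4, which bears a methyl group, C4 is bonded to C3, C3 is double-bonded to C7, C7 is bonded to the methylene carbon C2, and C2 closes the ring at N1. Two bonds break, C4-N9 and C2-N1. In the same step C3-C7 drops to a single bond, C4-C3 and C7-C2 each rise to a double bond, and N1-N9 becomes the triple bond of dinitrogen. C7 keeps all its neighbours, and it stands next to C2, which loses its bond to N1. The products are dinitrogen and an open-chain diene that keeps the methyl group on C4 and the varied group on C7.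

No lower barrier is named where the two lie within 1.0 kcal/mol; both members' barriers are counted from the reactant at its lowest located minimum; no structure is optimised anew in the solvent model: the geometries are the gas-phase ones; the barriers are told in electronic energy, all of them at B3LYP-D3(BJ)/def2-SVP. The trifluoromethoxy member comes to a barrier of 12.4 kcal/mol in the gas phase, the dimethoxymethyl member to one of 13.7 kcal/mol; the gap is 1.3 kcal/mol, and the lower barrier is the trifluoromethoxy member's. In a conductor-like polarizable continuum model of toluene, the trifluoromethoxy member has a barrier of 13.2 kcal/mol and the dimethoxymethyl member one of 15.2 kcal/mol: the two lie 2.0 kcal/mol apart, and the trifluoromethoxy member has the lower barrier. Set against the gas phase, the conductor-like model of toluene moves the trifluoromethoxy member's barrier by +0.8 kcal/mol and the dimethoxymethyl member's by +1.5 kcal/mol; the gap between the two, counted as the dimethoxymethyl member's barrier less the trifluoromethoxy member's, changes from +1.3 kcal/mol to +2.0 kcal/mol, by 0.7 kcal/mol. Taking the counted pairs of the class together, 315 pairs of 253 reactions, the same change of medium moves a barrier by 1.1 kcal/mol in the median and a pair's gap by 0.2 kcal/mol, sizes without sign; eight of ten gaps move by 0.4 kcal/mol or less; among the 144 pairs with a called gap in the gas phase the order is the same in the conductor-like model of toluene for 127, the other way round for none and too close to call for 17; this pair is one of those counted. When a further pair of the class is taken up, carry the gap over from the gas phase to the conductor-like model of toluene unchanged and allow 0.4 kcal/mol, which covers eight cases of ten; the barriers themselves move at least twice as far: 1.1 kcal/mol in the median against 0.2 kcal/mol; what is counted is how the change of medium carries through a pair, not the error of the continuum model. Here the gap moves by 0.7 kcal/mol and so lies beyond the 0.4 kcal/mol that eight of ten keep; the pair's order holds: the trifluoromethoxy member has the lower barrier in the gas phase and in the conductor-like model of toluene.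

How often such an estimate holds was counted on some computed cases of the class; for further cases it may hold less often.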